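`C[S@:8](=[O:5])[CH2:2]/[CH:9]=[CH:6]/C1CCC1`

Look at C6-O5 and C2-S8: which of the two has to be made and which broken in `C[S@:8](=[O:5])[CH2:2]/[CH:9]=[CH:6]/C1CCC1>>C[S:8][O:5][C@@H:6](C1CCC1)[CH:9]=[CH2:2]`? The step drawn here, read from left to right, is a [2,3]-sigmatropic rearrangement of an allylic sulfoxide or selenoxide (the Mislow-Evans type).

You start on the left. The reactant is a sulfoxide: S8 bears a methyl group, a double bond to O5 and the methylene carbon C2. C2 is joined to C9, and C9 carries a double bond to C6, drawn trans. C6 bears one hydrogen and a cyclobutyl group, a four-membered carbon ring. S8 is a stereocentre as drawn. What stands on the right? A sulfenate ester: S8 has the methyl group and O5 as its two partners, and O5 is bonded to C6. C6-O5 is the new bond, and C2-S8 is lost. C9-C2 rises to a double bond, which makes C2 a methylene end. C6-C9 drops to a single bond, and S8-O5 drops to a single bond as well. Where is the stereocentre on this side? At C6, which holds O5, C9, the cyclobutyl group and one hydrogen. At the transition state the reacting atoms form a ring of five atoms.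

Each reaction energy is taken between the reactant and the product, each at its lowest located minimum; one set of geometries, optimised at B3LYP-D3(BJ)/def2-SVP, serves both levels; electronic energies in the gas phase are used throughout. From B3LYP-D3(BJ)/def2-SVP to ωB97M-V/def2-TZVP this step's reaction energy goes from -9.4 kcal/mol to -0.3 kcal/mol, a shift of +9.1 kcal/mol. For this class (139 counted steps), shifts run from +2.1 kcal/mol to +10.7 kcal/mol in eight cases of ten, with a median of +8.8 kcal/mol; this step, one of those counted, lies inside that span. On a further step of the class, add 8.8 kcal/mol to its reaction energy at B3LYP-D3(BJ)/def2-SVP to estimate the one at ωB97M-V/def2-TZVP, usually to within 6.7 kcal/mol, as far as that span reaches from the median; what the margin covers is the shift's spread among the counted steps, not the error of either level. Worked on this step, -9.4 kcal/mol plus 8.8 kcal/mol makes -0.6 kcal/mol; the value computed at ωB97M-V/def2-TZVP is -0.3 kcal/mol; the difference, 0.3 kcal/mol, is inside the margin.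

How often such an estimate holds was counted on some computed cases of the class; for further cases it may hold less often.

By experiment, the equilibrium between an allylic sulfoxide and its sulfenate usually lies on the side of the sulfoxide.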